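The starting molecule `N[CH:9]([C:7](=[O:1])[OH:3])[C:6](=O)O` carries three groups on one tetrahedral carbon, C9: an amino group and two carboxylic acid groups. The carbonyl carbon of one acid is C7, which bears the carbonyl oxygen O1 and the hydroxyl oxygen O3. The carbonyl carbon of the other acid is C6. The products as drawn are `N[CH:9]=[C:7]=[O:1]`, which keeps C9, C7 and O1 in one cumulated chain, and `O=[C:6](O)[OH:3]`, which takes away C6 and O3. Read off these structures, C6-O3 forms, while C9-C6 breaks and C7-O3 breaks. C9-C7 rises to a double bond. The reacting atoms C9, C7, O3 and C6 close a ring of four atoms at the transition state.

A forecaster who saw only the structures reasoned as follows. The forecaster pictured the hydroxyl oxygen of one acid adding to the carbonyl carbon of the other. It reasoned that this carbon would take on tetrahedral character before its link to the central carbon lengthens decisively. The rupture of the carbon-carbon bond was expected on the far side of the summit. From this sequence the forecaster inferred that the transition state should be late, and that the path should run in two stages through one transition state. As for the height, the forecaster argued that the small ring, the loss of two single bonds in one motion and the formation of a reactive cumulene should all be costly, and that the products should offer no compensation.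

Two conventions come before the computed path. For the energies, what follows is electronic energy at B3LYP-D3(BJ)/def2-SVP in the gas phase wherever nothing else is named, with each barrier counted from the minimum at the reactant end of the path. For the bonds, the bond orders are of Wiberg's kind, in the IAO basis.

The point to inspect near the reactant end is the position of O3 between its two carbons: at 24% of the stretch of the path in which the bonds change the electronic energy at B3LYP-D3(BJ)/def2-SVP in the gas phase is 47.8 kcal/mol above the minimum at the reactant end of the path, with C6-O3 at 1.98 Å (bond order 0.17), C9-C6 at 1.56 Å (0.89), C7-O3 at 1.59 Å (0.77).

Where on this stretch does the summit stand? In the calculation, the transition state lies at 62% of the stretch of the path in which the bonds change. Its height comes out as an 81.1 kcal/mol barrier in electronic energy above the minimum at the reactant end of the path at B3LYP-D3(BJ)/def2-SVP in the gas phase. A single-point refinement on the same geometry yields a 77.0 kcal/mol barrier in electronic energy above the minimum at the reactant end of the path at ωB97M-V/def2-TZVP//B3LYP-D3(BJ)/def2-SVP in the gas phase. On the height, the blind forecast of 56.0 kcal/mol for the barrier in electronic energy above the minimum at the reactant end of the path at B3LYP-D3(BJ)/def2-SVP in the gas phase was 25.1 kcal/mol too low.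

At the summit itself the three bonds can be set against each other. The bond orders show that C7-O3 is further along than C9-C6 at the transition state, and at the transition state, C9-C6 is less advanced than C6-O3. The blind forecast that the transition state would be late does not hold: judged by how far the bond changes have come, the transition state is central.

Beyond the summit the bond to watch is the carbon-carbon link to the departing fragment: at 76% of the stretch of the path in which the bonds change the electronic energy at B3LYP-D3(BJ)/def2-SVP in the gas phase is 74.6 kcal/mol above the minimum at the reactant end of the path, with C6-O3 at 1.43 Å (bond order 0.88), C9-C6 at 1.94 Å (0.36), C7-O3 at 2.26 Å (0.09).

What remains is the sequence of the changes over the whole stretch. The midpoints of two of the bonds locate it: C6-O3 is half changed at 53% of the stretch of the path in which the bonds change, and C9-C6 is half changed at 70% of that stretch. Now the sequence of these two: the blind forecast that C6-O3 would change before C9-C6 along the path holds: along the path C6-O3 changes before C9-C6. For the bond that O3 gives up, along the path C9-C6 lags behind C7-O3. Concerning the profile as a whole, the blind forecast that the path would run in two stages does not hold: the path has a single stage.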